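`[CH2:4]=[S+:7][O-:2].C/[CH:9]=[CH:8]\c1cccc(C#N)c1`

Let us begin at the board with what sits on the reacting atoms. One partner is a chain of three atoms: C4 is a methylene end, doubly bonded to S7, and S7 carries O2, with a formal positive charge drawn on S7 and a formal negative charge on O2. The other partner is an alkene, with C8 double-bonded to C9. C9 bears a methyl group and one hydrogen. C8 bears one hydrogen and a benzene ring, and that ring has a cyano group meta to the point of attachment. The methyl group and the ring are drawn cis on the double bond.

Here is the step as we draw it: `[CH2:4]=[S+:7][O-:2].C/[CH:9]=[CH:8]\c1cccc(C#N)c1>>C[C@H:9]1[O:2][S:7][CH2:4][C@H:8]1c1cccc(C#N)c1`.

The step drawn here, read from left to right, is a 1,3-dipolar cycloaddition of a sulfine (a thiocarbonyl oxide) to an alkene.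

Now we read the bonds off the two sides. C4-C8 forms, and O2-C9 forms. C8-C9 drops to a single bond, and C4-S7 drops to a single bond. In the product as drawn, the two new bonds close a ring of five atoms: going round it we meet C4, S7, O2, C9 and C8. S7 lies between O2 and C4, the methyl group stays on C9, and the benzene ring stays on C8. The formal charges on S7 and O2 are gone from the drawing. The transition state on the path we follow is exo, and its reacting atoms form a ring of five atoms.

That much stands in the drawing. For the path itself we turn to the calculation, and two conventions come with it. The level is B3LYP-D3(BJ)/def2-SVP in the gas phase and the energies are given in electronic energy, unless something else is named; a barrier is counted from the complex of the two partners. Charges are IAO charges and bond orders are Wiberg bond orders in the IAO basis.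

The atoms we watch are the pairs of the two new bonds: C4 and C8, O2 and C9. In the calculation, 3% into the stretch of the path in which the bonds change, the electronic energy at B3LYP-D3(BJ)/def2-SVP in the gas phase stands at 9.0 kcal/mol above the complex of the two partners; C4-C8 is 2.75 Å long (bond order 0.05), O2-C9 is 2.52 Å long (0.06).

Where does the transition state lie? The transition state lies at 45% of the stretch of the path in which the bonds change. Judged by how far the bond changes have come, the transition state is early.

And how high does it stand? The climb comes out as a 19.0 kcal/mol barrier in electronic energy above the complex of the two partners at B3LYP-D3(BJ)/def2-SVP in the gas phase. Beside it stands a 26.2 kcal/mol barrier in electronic energy above the complex of the two partners at ωB97M-V/def2-TZVP//B3LYP-D3(BJ)/def2-SVP in the gas phase.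

Along the path the bonds change in one stage.

We look again at C4-C8 and O2-C9. On the computed path, 99% into the stretch of the path in which the bonds change, the electronic energy at B3LYP-D3(BJ)/def2-SVP in the gas phase stands at 23.5 kcal/mol below the complex of the two partners; C4-C8 is 1.61 Å long (bond order 0.96), O2-C9 is 1.56 Å long (0.89).

By the calculation, at 99% of that stretch the path is not yet at its end: the energy there lies 12.9 kcal/mol above the minimum at the product end of the path. The calculation gives a reaction energy in electronic energy between the minima at the two ends of the path at B3LYP-D3(BJ)/def2-SVP in the gas phase that comes to -36.4 kcal/mol. Oxidised sulfur needs a larger basis than def2-SVP. This step's reaction energy is better taken from ωB97M-V/def2-TZVP, which on the same geometries gives -31.9 kcal/mol.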